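Two bonds to settle in `N[C:7](=O)/[C:5](=[CH:6]/OO)[NH2:3]>>N[C:7](=O)[CH:6](OO)[C-:5]=[NH2+:3]`: C7-C6 has to be made and C7-C5 has to be broken. Sorted by what happens to the bonds, this step stands with steps that start from one molecule, from a public data set, recomputed at one level, in which likewise a carbon-carbon bond forms, a carbon-carbon bond breaks, a carbon-nitrogen single bond becomes a double bond and a carbon-carbon double bond becomes a single bond. The class takes in which changing bonds share an atom and leaves out all else in a structure; in size the members go up to 10 non-hydrogen atoms.

What are you looking at in the reactant, `N[C:7](=O)/[C:5]([NH2:3])=[CH:6]/OO`? It is an open-chain alkene, and C5 and C6 are the two ends of its carbon-carbon double bond. What sits on C5? You find two groups there: an amino group, whose nitrogen is N3 and which bears two hydrogens, and the carbonyl carbon C7. That carbon belongs to a primary amide group, with its oxygen and a nitrogen of its own. And on C6? You find a hydroperoxy group, joined through oxygen, and one hydrogen. Alongside the two bonds you met at the start, C5-C6 drops to a single bond and C5-N3 rises to a double bond. At the saddle point, three of the four labelled atoms form a ring, and the fourth lies outside it. What is new in the product, `N[C:7](=O)[CH:6]([C-:5]=[NH2+:3])OO`? C6 now has four neighbours: C5, C7, the hydroperoxy oxygen and its hydrogen. C5 has two neighbours, C6 and N3, and is drawn with a formal negative charge, while N3 is drawn with a formal positive charge.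

The two barriers told here count from the minimum at the reactant end of the path; in this class one molecule passes through the saddle point; all at B3LYP-D3(BJ)/def2-SVP, geometries and harmonic frequencies too, as an ideal gas at 298.15 K and 1 atm. The Gibbs free energy of activation is the electronic barrier plus the changes in zero-point energy and thermal enthalpy, plus the entropy term, which is minus the temperature times the change in entropy. The electronic barrier of this step, 57.0 kcal/mol, becomes 56.6 kcal/mol in free energy: the correction amounts to -0.4 kcal/mol. Four in five of 110 counted steps of the class show a correction from -2.5 kcal/mol to -0.8 kcal/mol, median -1.6 kcal/mol; this step's correction lies over that range. An estimate for a further step of the class: its electronic barrier with 1.6 kcal/mol taken off, give or take 0.9 kcal/mol; at least four counted steps in five bear that out. Checked on this step itself: 55.4 kcal/mol from the rule, 56.6 kcal/mol from the calculation, a distance of 1.2 kcal/mol, outside the margin.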